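First reaction: `C1O[C@H]2[C@H:9]3[O:3][C@@H]1[C@@H:1]23>>C1O[C@H]2[C-:9]=[O+:3][C@@H]1[CH2:1]2`. Second reaction: `[H]/N=[CH:4]\[C:7](=[CH:6]\OC)[NH2:10]>>[H]/N=[CH:4]\[CH:6](OC)[C-:7]=[NH2+:10]`. Which barrier stands higher, that of the hydrogen shift in the tricyclic ether or that of the carbon shift in the open-chain methoxy amine, and does the order between them stay the same from electronic energy to free energy?

I begin with the tricyclic ether. Five carbons, two oxygens, and hydrogens on every carbon. I count the rings as drawn. There is a three-membered ring of carbons. There is a four-membered ring that holds one oxygen. There is a five-membered ring that holds the other oxygen. Three rings in one cage.

Now the labels. C9 bears H9 and O3. C9 is also bonded to C1 and to one further ring carbon. That ring carbon carries the unlabelled ether oxygen, which leads on to a methylene group. C1 bears one hydrogen of its own and belongs to the carbon ring with C9. O3 links C9 to another ring carbon, which sits next to C1 and also bonds the methylene group.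

Now what changes. H9 moves from C9 to the neighbouring C1. C1-H9 forms. C9-H9 breaks. C9-C1 breaks as well. C1 ends as a methylene group, bonded to its two ring carbons. C9 is left with two neighbours, O3 and the ring carbon. C9-O3 rises to a double bond in the drawing. The product shows a formal minus on C9 and a formal plus on O3. The carbon ring is gone. What stands at the end is two five-membered rings that share three carbons. The unlabelled ether oxygen keeps its two carbons.

Now the second reaction. It has no ring at all. Four carbons, two nitrogens, one oxygen. C7 is the hub. It bears the amino group, with N10 as its nitrogen. It bears a double bond to C6. It bears C4 as well. C6 carries the methoxy group and one hydrogen. C4 carries one hydrogen and a double bond to an imine nitrogen, and that nitrogen bears a hydrogen of its own.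

Now what changes here. C4 moves from C7 to the neighbouring C6, and it takes its imine nitrogen along. C6-C4 forms. C7-C4 breaks. C7-C6 drops to a single bond. C7-N10 rises to a double bond in the drawing. The product shows a formal minus on C7 and a formal plus on N10. C7 is left with two neighbours, C6 and N10. C6 ends with four neighbours: C4, C7, the methoxy oxygen and its hydrogen. Every hydrogen stays on the atom it started on. The imine double bond stays too, and the chain stays open.

I lay the drawings next to each other. In each, something crosses from one carbon to the carbon beside it: a hydrogen in the first reaction, a carbon with its imine in the second reaction. In each product, a carbon with a formal minus has two neighbours and a double bond to one of them. That neighbour is an oxygen with a formal plus in the first reaction and a nitrogen with a formal plus in the second reaction. The two drawings part elsewhere. The first reaction starts from a cage and gives up one ring. The second reaction starts from an open chain and makes no ring. The first reaction carries two ether oxygens. The second reaction carries a methoxy oxygen, an amino group and an imine.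

For the pair as a whole, in the first reaction a hydrogen is among the atoms whose bonds form or break, in the second reaction none is; both start from one molecule and end as one; the two are paired because their electronic barriers lie within 5.0 kcal/mol, their heavy atoms within three, they share no molecule and are not of one class.

I keep both drawings in view: a hydrogen crossing one carbon-carbon bond in the tricyclic ether, a carbon group crossing one in the open chain.

All barriers here stand at ωB97M-V/def2-TZVP on geometries from B3LYP-D3(BJ)/def2-SVP in the gas phase; each barrier is counted from the minimum at the reactant end of the path. Temperature 298.15 K; zero-point and thermal terms from a frequency calculation at B3LYP-D3(BJ)/def2-SVP.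

For the first reaction, in kcal/mol: 58.2 in electronic energy, 55.0 with zero-point energy, 55.0 as an enthalpy, 55.1 as a free energy (harmonic, 1 atm), 55.1 as a free energy (low modes after Grimme, 1 M).

For the second reaction, in kcal/mol: 56.3 in electronic energy, 54.7 with zero-point energy, 54.4 as an enthalpy, 55.6 as a free energy (harmonic, 1 atm), 55.2 as a free energy (low modes after Grimme, 1 M).

Moving the standard state from 1 atm to 1 M leaves both free-energy barriers as they are: in each reaction one species goes in and one saddle point comes out. Apart from the standard state, the last step moves the first reaction's barrier by about 0.0 and the second's by about -0.3 kcal/mol: the low modes' treatment after Grimme.

In electronic energy the first reaction's barrier is the higher by 1.9 kcal/mol; in free energy (low modes after Grimme, 1 M) the two lie within 1.0 kcal/mol of each other: the gap has closed to within that mark. Step by step, the first reaction's barrier less the second's changes by -1.6 with zero-point energy, by +0.3 on the way to enthalpy, by -1.1 on the way to free energy and by +0.4 kcal/mol in the last step: together -2.0 kcal/mol, from +1.9 kcal/mol in electronic energy to -0.1 kcal/mol in free energy (low modes after Grimme, 1 M); a plus raises the first reaction's barrier against the second's. Of the four steps zero-point energy moves the gap most; in 74 of every 100 pairs of this kind (a hydrogen at the changing bonds in one reaction alone; both from one molecule to one) chosen as this one is, computed alike, in which one step leads at all, the same step leads. With zero-point energy the first reaction's barrier changes by -3.2 and the second reaction's by -1.6 kcal/mol: the lower step is the first reaction's.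

C9-H9 sits on the cage at C9, the ring carbon bonded to O3 and C1.

Before anything changes the first reaction has six bonds to hydrogen as drawn, the second eight. Above 2,500 cm-1 the first reaction has six modes in the reactant and five at the saddle point, the second eight and eight; in both the first count equals the number of bonds to hydrogen atoms; the first reaction has one such mode fewer at its saddle point and one bond to hydrogen that breaks, C9-H9; the second reaction has none fewer and none that breaks. The first reaction's zero-point step has -4.6 from the modes above 2,500 cm-1 and +1.4 kcal/mol from all other modes together, the second's 0.0 and -1.6 kcal/mol: the part of the modes above 2,500 cm-1 is the lower in the first reaction. As in 79 of 100 pairs of this kind, the reaction with a hydrogen among the atoms whose bonds form or break has the lower zero-point step; this share is counted over all pairs of the kind, and asks only which zero-point step is the lower. Stretches of bonds to hydrogen make up the modes above 2,500 cm-1; the first reaction's saddle point has one such stretch fewer than the reactant, that of the bond to hydrogen that breaks, and that stretch's zero-point energy comes off the barrier; of the gap of 4.6 kcal/mol that the modes above 2,500 cm-1 put between the two zero-point steps, all other modes together close 3.0 kcal/mol again.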